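I look at the drawing first: `c1ccc([C:1]#[N+:8][S-:5])cc1.COC(OC)[C:3]#[CH:9]>>COC(OC)[c:3]1[s:5][n:8][c:1](-c2ccccc2)[cH:9]1`. C1 carries a phenyl ring and is bonded to N8. N8 bears the positive charge. S5 is bonded to N8 and bears the negative one. On the other molecule, C3 carries a carbon with two methoxy groups. C9 carries one hydrogen.

The step drawn here, read from left to right, is a 1,3-dipolar cycloaddition of a nitrile sulfide to an alkyne.

Two bonds form: C1-C9 and S5-C3. The ring in the drawn product has five atoms.

What should the barrier be? The forecaster reasoned that this dipole was very reactive because its sulfur-nitrogen bond was weak. It reasoned that the phenyl group would tame the dipole slightly. The forecaster expected an early path with the carbon-carbon bond forming ahead of the sulfur-carbon bond. It expected the bending of the linear dipole to cost small distortion.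

And the end of the step? The forecaster expected a strongly downhill reaction. It reasoned that a triple bond and an unstable dipole would give way to an aromatic ring with two new sigma bonds.

Now I commit to numbers. The barrier needs a stated footing. Unless something else is named, an energy here is an electronic energy at ωB97M-V/def2-TZVP on geometries from B3LYP-D3(BJ)/def2-SVP in the gas phase and a barrier is counted from the separated molecules.

The saddle point lies at a barrier that comes to 10.0 kcal/mol in electronic energy above the separated molecules at ωB97M-V/def2-TZVP//B3LYP-D3(BJ)/def2-SVP in the gas phase.

The blind forecast of 11.0 kcal/mol for the barrier in electronic energy above the separated molecules at ωB97M-V/def2-TZVP//B3LYP-D3(BJ)/def2-SVP in the gas phase lies 1.0 kcal/mol over the calculated value and counts as a hit.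

Next I keep the geometries and swap the level. With the saddle point and the minima on both sides kept as optimised at B3LYP-D3(BJ)/def2-SVP, the barrier in electronic energy above the separated molecules in the gas phase comes to 6.0 kcal/mol at B3LYP-D3(BJ)/def2-SVP, 6.2 kcal/mol at B3LYP-D3(BJ)/6-31G(d), 11.1 kcal/mol at M06-2X/6-311+G(d,p), 10.1 kcal/mol at ωB97X-D/def2-SVP and 10.0 kcal/mol at ωB97M-V/def2-TZVP.

I set each one against the geometry's own level. In electronic energy in the gas phase, the change from B3LYP-D3(BJ)/def2-SVP to B3LYP-D3(BJ)/6-31G(d)//B3LYP-D3(BJ)/def2-SVP moves the barrier, counted from the separated molecules, by 0.2 kcal/mol: the two values count as about the same.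

I take the next two in turn. In electronic energy in the gas phase, the change from B3LYP-D3(BJ)/def2-SVP to M06-2X/6-311+G(d,p)//B3LYP-D3(BJ)/def2-SVP raises the barrier, counted from the separated molecules, by 5.1 kcal/mol. In electronic energy in the gas phase, the change from B3LYP-D3(BJ)/def2-SVP to ωB97X-D/def2-SVP//B3LYP-D3(BJ)/def2-SVP raises the barrier, counted from the separated molecules, by 4.1 kcal/mol.

The medium comes last. I try two continuum models of one solvent. At B3LYP-D3(BJ)/def2-SVP, in electronic energy, a conductor-like polarizable continuum model of acetonitrile in place of the gas phase raises the barrier, counted from the separated molecules, by 2.3 kcal/mol. At B3LYP-D3(BJ)/def2-SVP, in electronic energy, the SMD (solvation model based on density) continuum model of acetonitrile in place of the gas phase raises the barrier, counted from the separated molecules, by 2.6 kcal/mol.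

Then I try the same two kinds of model for a second solvent. At B3LYP-D3(BJ)/def2-SVP, in electronic energy, a conductor-like polarizable continuum model of toluene in place of the gas phase raises the barrier, counted from the separated molecules, by 1.2 kcal/mol. At B3LYP-D3(BJ)/def2-SVP, in electronic energy, the SMD (solvation model based on density) continuum model of toluene in place of the gas phase raises the barrier, counted from the separated molecules, by 2.1 kcal/mol.

Now I go to where the step leads. The path ends with a reaction energy that comes to -81.2 kcal/mol in electronic energy between the minima at the two ends of the path at ωB97M-V/def2-TZVP//B3LYP-D3(BJ)/def2-SVP in the gas phase. The geometry's own level gives a reaction energy that comes to -72.8 kcal/mol in electronic energy between the minima at the two ends of the path at B3LYP-D3(BJ)/def2-SVP in the gas phase. The separated sides come with a reaction energy that comes to -90.3 kcal/mol in electronic energy between the separate, relaxed molecules of the two sides at ωB97M-V/def2-TZVP//B3LYP-D3(BJ)/def2-SVP in the gas phase.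

The blind forecast of -74.0 kcal/mol for the reaction energy in electronic energy between the separate, relaxed molecules of the two sides at ωB97M-V/def2-TZVP//B3LYP-D3(BJ)/def2-SVP in the gas phase lies 16.3 kcal/mol over the calculated value.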